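`c1ccc([C:1](c2ccccn2)=[CH:8][CH2:5][N:4]=[N+:3]=[N-:6])nc1`

Two pyridine rings sit on C1 in `c1ccc([C:1](c2ccccn2)=[CH:8][CH2:5][N:4]=[N+:3]=[N-:6])nc1>>c1ccc([C:1](c2ccccn2)([N:6]=[N+:3]=[N-:4])[CH:8]=[CH2:5])nc1`, each joined through the carbon next to its ring nitrogen, and C1 carries a double bond to C8. C8 bears one hydrogen and is joined to the methylene carbon C5, which holds the azide chain through N4; N3 stands in the middle of that chain and N6 at its free end. In the product the azide is attached to C1 through N6, and C5 and C8 make up a terminal vinyl group. N6-C1 forms and N4-C5 breaks in the same step, while C5-C8 rises to a double bond and C8-C1 drops to a single bond. The step drawn here, read from left to right, is a [3,3]-sigmatropic shift of an allylic azide (Winstein rearrangement).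

How high is the barrier of this step, how does the number depend on the kind of energy quoted, and what does the choice of method do to it? Energies are given in electronic energy at ωB97M-V/def2-TZVP//B3LYP-D3(BJ)/def2-SVP in the gas phase, unless something else is named, and a barrier is counted from the reactant at its lowest located minimum. For this saddle point the calculation finds a barrier in electronic energy above the reactant at its lowest located minimum at ωB97M-V/def2-TZVP//B3LYP-D3(BJ)/def2-SVP in the gas phase that comes to 29.7 kcal/mol. Zero-point energy comes in next, and the step shows a barrier in electronic energy with zero-point energy above the reactant at its lowest located minimum at ωB97M-V/def2-TZVP//B3LYP-D3(BJ)/def2-SVP in the gas phase that comes to 28.0 kcal/mol. The enthalpy of activation is the enthalpy of the saddle point minus that of the reactant: the electronic energy gap plus zero-point energy, thermal energy and the pressure-volume term. Here the step has a barrier in enthalpy above the reactant at its lowest located minimum at ωB97M-V/def2-TZVP//B3LYP-D3(BJ)/def2-SVP in the gas phase that comes to 27.7 kcal/mol. Free energy comes next, with a barrier in free energy (harmonic, 1 atm) above the reactant at its lowest located minimum at ωB97M-V/def2-TZVP//B3LYP-D3(BJ)/def2-SVP in the gas phase that comes to 29.5 kcal/mol. Changing the treatment of the low modes brings a barrier in free energy (low modes after Grimme, 1 atm) above the reactant at its lowest located minimum at ωB97M-V/def2-TZVP//B3LYP-D3(BJ)/def2-SVP in the gas phase that comes to 28.7 kcal/mol. The standard state is the last setting: the harmonic treatment gives a barrier in free energy (harmonic, 1 M) above the reactant at its lowest located minimum at ωB97M-V/def2-TZVP//B3LYP-D3(BJ)/def2-SVP in the gas phase that comes to 29.5 kcal/mol. The treatment of the low modes after Grimme then gives a barrier in free energy (low modes after Grimme, 1 M) above the reactant at its lowest located minimum at ωB97M-V/def2-TZVP//B3LYP-D3(BJ)/def2-SVP in the gas phase that comes to 28.7 kcal/mol.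

What does the method do to the number? On the geometries optimised at B3LYP-D3(BJ)/def2-SVP, the saddle point's and those of the minima on both sides, the barrier in electronic energy above the reactant at its lowest located minimum in the gas phase comes to 26.9 kcal/mol at B3LYP-D3(BJ)/def2-SVP, 28.1 kcal/mol at B3LYP/6-31G(d), 34.2 kcal/mol at ωB97X-D/def2-SVP, 32.5 kcal/mol at ωB97X-D/def2-TZVP and 29.7 kcal/mol at ωB97M-V/def2-TZVP. Set against B3LYP-D3(BJ)/def2-SVP, B3LYP/6-31G(d)//B3LYP-D3(BJ)/def2-SVP raises the barrier, counted from the reactant at its lowest located minimum, by 1.2 kcal/mol, both in electronic energy in the gas phase. Set against B3LYP-D3(BJ)/def2-SVP, ωB97X-D/def2-SVP//B3LYP-D3(BJ)/def2-SVP raises the barrier, counted from the reactant at its lowest located minimum, by 7.3 kcal/mol, both in electronic energy in the gas phase. Set against B3LYP-D3(BJ)/def2-SVP, ωB97X-D/def2-TZVP//B3LYP-D3(BJ)/def2-SVP raises the barrier, counted from the reactant at its lowest located minimum, by 5.6 kcal/mol, both in electronic energy in the gas phase.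

Where does the step lead? The step has a reaction energy of 5.7 kcal/mol in electronic energy between the minima at the two ends of the path at B3LYP-D3(BJ)/def2-SVP in the gas phase. It shows a reaction energy of 3.1 kcal/mol in electronic energy between the minima at the two ends of the path at ωB97M-V/def2-TZVP//B3LYP-D3(BJ)/def2-SVP in the gas phase.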